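The alkene `[CH2:2]=[CH:7]CC#N` has a terminal double bond between C2 and C7. C2 is a methylene end, while C7 bears one hydrogen and a methylene group that carries the cyano group. The peracid `C[C:1](=[O:8])[O:3][OH:5]` has a methyl group on the carbonyl carbon C1, which is double-bonded to O8 and single-bonded to O3. O3 is joined to O5, and O5 bears H5.

Which bonds must change can be read from the products `N#CC[C@@H:7]1[CH2:2][O:5]1` and `C[C:1](=[O:3])[OH:8]`. O5 ends up in a three-membered ring with the two alkene carbons, so C2-O5 forms and C7-O5 forms. The peroxide bond O5-O3 breaks. The hydrogen moves across the peracid: O5-H5 breaks and H5-O8 forms. What is left of the peracid is the carboxylic acid.

What would one expect from these structures alone? The forecaster reasoned that oxygen delivery and hydrogen shift would pass through a single transition state, so that the path should run in one stage. The forecaster argued that the cyano group should pull electron density out of the double bond even across its methylene spacer, and that this should raise the barrier above that of a plain alkyl-substituted alkene. The forecaster thought the peracid had no further activation. For the two new carbon-oxygen bonds, the forecaster expected the oxygen to bond first to the unsubstituted end C2, with C7-O5 expected to come afterwards. The forecaster judged that the transition state would be central.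

Two conventions are needed for what comes next. For the energies, what follows is electronic energy at B3LYP-D3(BJ)/def2-SVP in the gas phase wherever nothing else is named, with each barrier counted from the complex of the two partners. For the bonds, charges are IAO charges and bond orders are Wiberg bond orders in the IAO basis.

Where is the top of the path, and where do the atoms around O5 stand there? In the calculation, 46% into the stretch of the path in which the bonds change, the electronic energy at B3LYP-D3(BJ)/def2-SVP in the gas phase stands at 20.9 kcal/mol above the complex of the two partners; C2-O5 is 2.07 Å long (bond order 0.34), C7-O5 is 1.98 Å long (0.35), H5-O8 is 1.54 Å long (0.20), O5-H5 is 1.03 Å long (0.66), O5-O3 is 1.86 Å long (0.50). As for the saddle point, the transition state lies at 46% of the stretch of the path in which the bonds change.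

How high is that in the end? The path's own level yields a 20.9 kcal/mol barrier in electronic energy above the complex of the two partners at B3LYP-D3(BJ)/def2-SVP in the gas phase, and a second functional on the same geometry yields a 29.9 kcal/mol barrier in electronic energy above the complex of the two partners at ωB97M-V/def2-TZVP//B3LYP-D3(BJ)/def2-SVP in the gas phase. As to the height, the blind forecast of 18.0 kcal/mol for the barrier in electronic energy above the complex of the two partners at B3LYP-D3(BJ)/def2-SVP in the gas phase was 2.9 kcal/mol too low.

How is the position of the saddle point to be called? The blind forecast that the transition state would be central does not hold: judged by how far the bond changes have come, the transition state is early.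

The hydrogen H5 is the next thing to look at, further toward the product end, where it stands between its two oxygen atoms. There, 76% into the stretch of the path in which the bonds change, the electronic energy at B3LYP-D3(BJ)/def2-SVP in the gas phase stands at 7.7 kcal/mol above the complex of the two partners; C2-O5 is 1.82 Å long (bond order 0.68), C7-O5 is 1.71 Å long (0.70), H5-O8 is 1.28 Å long (0.44), O5-H5 is 1.23 Å long (0.42), O5-O3 is 2.11 Å long (0.16).

Do the peroxide bond and the hydrogen shift go one after the other? The computed sequence is that along the path O5-O3 changes before H5-O8, and likewise along the path O5-O3 changes before O5-H5. For the two bonds of the hydrogen itself, along the path H5-O8 and O5-H5 change together.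

What about the two carbon-oxygen bonds? Their midpoints can be given: C2-O5 reaches half of its change at 59% of the stretch of the path in which the bonds change, and C7-O5 reaches half of its change at 56% of that stretch. On their sequence, the blind forecast that C2-O5 would change before C7-O5 along the path stays open: the calculation does not settle it.

There remains the shape of the path as a whole: the forecast that the path would run in one stage holds: the path has a single stage.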